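`N#Cc1cc[c:3](-[c:1]2[n:9][o:7][c:6](=O)[o:4]2)cc1>>N#Cc1cc[c:3]([N:9]=[C:1]=[O:4])cc1.O=[C:6]=[O:7]`

`O=[c:6]1[o:7][n:9][c:1](-[c:3]2ccccn2)[o:4]1>>O=[C:6]=[O:7].c1cc[c:3]([N:9]=[C:1]=[O:4])nc1`

As drawn, from left to right, either reaction is a loss of carbon dioxide from a dioxazolone to an isocyanate (the Lossen type).

The 4-cyanophenyl member and the 2-pyridyl member share a five-membered dioxazolone ring. Read around that ring, the atoms are C1, N9, O7, C6 and O4, with O4 closing back onto C1, and C6 also carries an exocyclic carbonyl oxygen. The drawn change is the same in both reactions: C3-N9 forms, while C3-C1, N9-O7 and C6-O4 break. C1-O4 rises to a double bond. O7-C6 rises to a double bond. Each reaction gives two products. One is carbon dioxide, built from C6, O7 and the exocyclic oxygen. The other is an isocyanate, a chain of N9, C1 and O4 with C3 bonded to N9: 4-cyanophenyl isocyanate in one member, 2-pyridyl isocyanate in the other. The one group that is changed is the group on C1, an atom that loses its bond to C3. In the 4-cyanophenyl member this group is a benzene ring attached through C3, with a cyano group on the ring carbon opposite C3; that cyano group stands on no reacting atom and next to none. In the 2-pyridyl member it is a pyridine ring attached through C3, and the ring nitrogen stands directly next to C3, an atom that forms one bond and breaks another.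

Electronic energy and the gas phase apply to every barrier here; at 1.0 kcal/mol or less a gap counts as too close to call; a barrier means, for both members, the height above the reactant at its lowest located minimum; the energies at both levels rest on the geometries optimised at B3LYP-D3(BJ)/def2-SVP. The 4-cyanophenyl member's barrier stands at 42.6 kcal/mol and the 2-pyridyl member's at 41.5 kcal/mol at B3LYP-D3(BJ)/def2-SVP; between the two lies a gap of 1.1 kcal/mol, the 2-pyridyl member being the lower. At B3LYP-D3(BJ)/def2-TZVP one finds a barrier of 38.3 kcal/mol for the 4-cyanophenyl member and of 37.4 kcal/mol for the 2-pyridyl member; at 0.9 kcal/mol apart the two are too close to call. Going from B3LYP-D3(BJ)/def2-SVP to B3LYP-D3(BJ)/def2-TZVP, the barrier of the 4-cyanophenyl member moves by -4.3 kcal/mol, that of the 2-pyridyl member by -4.1 kcal/mol; the gap, the 2-pyridyl member's barrier less the 4-cyanophenyl member's, goes from -1.1 kcal/mol to -0.9 kcal/mol: a move of 0.2 kcal/mol. With 269 pairs of 190 reactions of this class counted, a gap moves by 0.1 kcal/mol in the median where a barrier moves by 4.1 kcal/mol (sizes alone), and by 0.3 kcal/mol or less in eight pairs of ten; the order that is called at B3LYP-D3(BJ)/def2-SVP, in 63 pairs, stands at B3LYP-D3(BJ)/def2-TZVP in 49, is turned round in none and is too close to call in 14; this pair is among those counted. Should a further pair of this class come up, carry the gap over from B3LYP-D3(BJ)/def2-SVP to B3LYP-D3(BJ)/def2-TZVP unchanged and allow 0.3 kcal/mol, which covers eight cases of ten; a single barrier is another matter: its median move, 4.1 kcal/mol, is at least twice the gap's, 0.1 kcal/mol; what is counted is what the change of level does to a pair's gap, not the error of either level. For this pair the gap's move is 0.2 kcal/mol: within the 0.3 kcal/mol that covers eight cases of ten; the 2-pyridyl member has the lower barrier at B3LYP-D3(BJ)/def2-SVP; at B3LYP-D3(BJ)/def2-TZVP the two are too close to call.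

How often such an estimate holds was counted on some computed cases of the class; for further cases it may hold less often.

On the same geometries the more reliable ωB97M-V/def2-TZVP gives barriers of 45.0 kcal/mol for the 4-cyanophenyl member and 44.8 kcal/mol for the 2-pyridyl member.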